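In `C[C:1](C)=[O+:6][O-:9].Clc1ccc(CC[SH:2])cc1>>C[C:1](C)([O:6][OH:9])[S:2]CCc1ccc(Cl)cc1`, C1-S2 and O9-H2 have to form and S2-H2 has to break. As drawn, from left to right, this step is an addition of the S-H bond of a single thiol molecule across a carbonyl oxide, computed in the gas phase. Partner A is `C[C:1](C)=[O+:6][O-:9]`, which bears C1, O6 and O9, and partner B is `[SH:2]CCc1ccc(Cl)cc1`, which bears S2 and H2.

Read the drawing with care. C1 carries two methyl groups and a double bond to O6; O6 bears the formal plus charge and the terminal O9 the formal minus charge. In the product C1-O6 drops to a single bond. S2 carries H2 and a two-carbon chain that ends in a benzene ring with chlorine at the para position.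

Three things stand open. Does S2 reach C1 while H2 is still attached to it? Does H2 leave S2 on its own schedule, or do its two bonds move as a pair? And how much of all this has happened at the saddle point?

A sceptic starts with the electrons: which pairing of frontier orbitals is the closer one? Partner A has the LUMO of partner A at -1.6 eV at B3LYP-D3(BJ)/def2-SVP, and partner B has the HOMO of partner B at -6.5 eV at B3LYP-D3(BJ)/def2-SVP. The gap from the HOMO of partner A to the LUMO of partner B at B3LYP-D3(BJ)/def2-SVP, 5.5 eV, is larger than the gap from the HOMO of partner B to the LUMO of partner A at B3LYP-D3(BJ)/def2-SVP, 4.9 eV.

Now the saddle point itself, a structure with a single imaginary frequency of 415i cm-1. How long are the bonds in question there? The optimised structure has lengths of 2.66 Å for C1-S2 and 1.48 Å for O9-H2 and 1.48 Å for S2-H2 at the transition state. For scale, the ends of the path have S2-H2 measuring 1.36 Å at the reactant end of the path, C1-S2 measuring 1.87 Å at the product end of the path and O9-H2 measuring 0.98 Å.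

A length needs a yardstick. How far has each bond come? The bond orders are of Wiberg's kind, in the IAO basis and the charges are IAO charges, at B3LYP-D3(BJ)/def2-SVP. C1-S2 stands at 27% of its change in bond order at the transition state, O9-H2 stands at 26% of its change in bond order and S2-H2 stands at 24% of its change in bond order. The three forming and breaking bonds have made 25% of their change in bond order on average, and the saddle point is early. As for the two bonds at H2, along the path O9-H2 and S2-H2 change together, and O9-H2 and S2-H2 are about equally far along at the transition state. What of H2, the atom in transit? The calculation has H2 with a charge of 0.10 e at the reactant end of the path and H2 with a charge of 0.15 e at the transition state. Which motion carries the imaginary mode? Of the stretching of the three forming and breaking bonds in the imaginary mode, O9-H2 makes up 70%. Is there an intermediate to reckon with? The path has a single stage.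

Only now does a height mean anything. Here the level is ωB97M-V/def2-TZVP//B3LYP-D3(BJ)/def2-SVP in the gas phase, energies are told in electronic energy and a barrier is measured from the complex of the two partners, save where something else is named. How high is the climb? The calculation finds a barrier of 6.4 kcal/mol above the complex of the two partners, in electronic energy at ωB97M-V/def2-TZVP//B3LYP-D3(BJ)/def2-SVP in the gas phase. And where does the step end? It ends with a reaction energy that comes to -33.5 kcal/mol between the minima at the two ends of the path, in electronic energy at ωB97M-V/def2-TZVP//B3LYP-D3(BJ)/def2-SVP in the gas phase.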